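On seeing `O=C(O)[NH:3][CH2:1][NH:6][CH:7]=O` beside its two products, the forecaster thought of a formyl group passing from one nitrogen to the other while a small imine is expelled. The structures as drawn say what has to happen. N3-C7 forms, N6-C7 breaks, C1-N3 breaks, and C1-N6 rises to a double bond. The products are `[CH2:1]=[NH:6]` and `O=[CH:7][NH:3]C(=O)O`. The reacting atoms N3, C1, N6 and C7 close a ring of four atoms at the transition state.

How high would the barrier be? The forecaster reasoned that a cyclic arrangement of this size aligns the making and breaking of bonds poorly, so that the barrier should be high. It expected some relief from the lone pair on N3 adding to an electrophilic formyl carbon. It also expected the lone pair on N6 to help by building the new double bond to C1. The forecaster thought the carbamate group on N3 would dull the attack and push the barrier up again. The forecaster assumed as well that the reaction would give back little energy.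

What of the geometry? The forecaster expected the forming bond to be still long at the saddle point, since the ring should constrain the approach to the carbonyl carbon. The breaking amide bond should, in the forecaster's view, be stretched beyond its resting length without having parted. With one bond partly made and the others partly undone, the forecaster judged that the transition state would sit midway along the path.

What has to be known before any of this can be weighed is whether the stationary point is a true saddle, and the optimised structure answers with a single imaginary frequency of 376i cm-1. Which bonds move in that mode? C1-N3 makes up 52% of the stretching of the three forming and breaking bonds in the imaginary mode, and N3-C7 makes up 43% of the stretching of the three forming and breaking bonds in the imaginary mode.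

Now the distances, beginning with the new bond. The saddle point has N3-C7 measuring 2.07 Å at the transition state. On this length, the forecast of 1.95 Å for N3-C7 is 0.12 Å shorter than the calculated value and counts as a hit.

The amide bond needs a reference before its stretch can be read. The calculation starts from N6-C7 measuring 1.37 Å at the reactant end of the path. At the saddle point the geometry shows N6-C7 measuring 1.53 Å at the transition state. The forecast of 1.65 Å for N6-C7 is 0.12 Å longer than the calculated value and counts as a hit.

The third bond of the ring, on which no length was ventured, is C1-N3. It goes from C1-N3 measuring 1.45 Å at the reactant end of the path to C1-N3 measuring 2.44 Å at the transition state.

Lengths alone do not say how far each bond has come; a second yardstick is needed, and by bond order is meant the Wiberg bond order in the IAO basis, by charge the IAO charge, at B3LYP-D3(BJ)/def2-SVP. By that yardstick C1-N3 has made 81% of its change in bond order at the transition state, while N3-C7 has made 30% of its change in bond order. For the amide bond, N6-C7 has made 34% of its change in bond order. Where does the double bond of the imine stand? The structure carries a C1-N6 bond order of 1.67. And where does the charge go as C1-N3 parts? The nitrogen shows -0.36 e on N3 at the reactant end of the path and -0.58 e on N3 at the transition state.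

Does the change run in separate phases? As computed, the path has a single stage. Within it, along the path N3-C7 lags behind C1-N3, and along the path N6-C7 lags behind C1-N3. How far along is the saddle point as a whole? The answer is that on average the three forming and breaking bonds stand at 48% of their change in bond order at the transition state. As to its place on the path, the blind forecast that the transition state would be central holds: this is a central transition state.

What remains is the energy, and a convention has to be fixed for it: what follows is electronic energy at ωB97M-V/def2-TZVP on geometries from B3LYP-D3(BJ)/def2-SVP in the gas phase wherever nothing else is named, with each barrier counted from the minimum at the reactant end of the path. The two ends of the path are separated by a reaction energy of 25.9 kcal/mol in electronic energy between the minima at the two ends of the path at ωB97M-V/def2-TZVP//B3LYP-D3(BJ)/def2-SVP in the gas phase. The climb to the four-membered saddle point is a barrier in electronic energy above the minimum at the reactant end of the path at ωB97M-V/def2-TZVP//B3LYP-D3(BJ)/def2-SVP in the gas phase that comes to 72.8 kcal/mol. Against that figure, the blind forecast of 40.0 kcal/mol for the barrier in electronic energy above the minimum at the reactant end of the path at ωB97M-V/def2-TZVP//B3LYP-D3(BJ)/def2-SVP in the gas phase lies 32.8 kcal/mol under the calculated value.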